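`[CH:7]#[N+:3][CH2-:4].COC[C:9]#[CH:1]>>COC[C:9]1=[CH:1][CH2:4][N:3]=[CH:7]1`

`[CH:7]#[N+:3][CH2-:4].CC(C)[C:9]#[CH:1]>>CC(C)[C:9]1=[CH:1][CH2:4][N:3]=[CH:7]1`

Taken from left to right as drawn, each of the two reactions is a 1,3-dipolar cycloaddition of a nitrile ylide to an alkyne. The methoxymethyl member and the isopropyl member share one left-hand partner, the nitrile ylide, in which N3 stands between C7 and C4, with a positive formal charge on N3 and a negative one on C4. The other molecule on the left of each member is a terminal alkyne, with C9 triple-bonded to C1 and a hydrogen on C1. On the right of each stands a single molecule with a five-membered ring containing one nitrogen atom. In both reactions C7-C9 forms and C4-C1 forms. Both triple bonds are gone: C9 and C1 are joined by a double bond, and the ylide's carbon-nitrogen bond is double. The formal charges are gone too. The one group changed is the substituent on C9: a methoxymethyl group in the methoxymethyl member, an isopropyl group in the isopropyl member. On both sides it sits directly on C9, an atom whose bonds change.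

A reaction energy is, for both members, the difference between the separate, relaxed molecules of the two sides, left-hand side subtracted from right-hand side; the four numbers rest on the structures optimised in the gas phase; the four reaction energies are electronic energies, computed at B3LYP-D3(BJ)/def2-SVP; reaction energies are ranked with their signs, the more negative being the lower, and not ranked at 1.0 kcal/mol or less apart. In the gas phase the reaction energy of the methoxymethyl member is -93.7 kcal/mol and that of the isopropyl member -91.9 kcal/mol; the two differ by 1.8 kcal/mol, with the methoxymethyl member the lower. The methoxymethyl member has a reaction energy of -92.5 kcal/mol in a conductor-like polarizable continuum model of acetonitrile, the isopropyl member one of -90.6 kcal/mol: the methoxymethyl member is lower in reaction energy by 1.9 kcal/mol. The isopropyl member's reaction energy less the methoxymethyl member's equals the energy of an exchange on paper, in which the isopropyl member's reaction runs forwards and the methoxymethyl member's backwards. The methoxymethyl member's reaction energy shifts by +1.2 kcal/mol between the gas phase and the conductor-like model of acetonitrile; the isopropyl member's shifts by +1.3 kcal/mol; the difference between the two changes by 0.1 kcal/mol, from +1.8 kcal/mol to +1.9 kcal/mol. The count for this class covers 330 pairs built from 305 reactions: 0.3 kcal/mol is the median size of a difference's change, 1.0 kcal/mol that of a reaction energy's shift; in eight pairs out of ten the change is 0.6 kcal/mol or less; a lower member is named in the gas phase in 193 pairs; in the conductor-like model of acetonitrile that member stays lower in 177, gives way in none, and the call is too close in 16; this pair is one of the pairs counted for the class. Given a further pair from this class, the difference in the gas phase is kept as the estimate in the conductor-like model of acetonitrile, with 0.6 kcal/mol either way covering eight cases out of ten; the lower member stays the lower in 177 of 193 pairs that can be ranked; for a single reaction energy the median shift is 1.0 kcal/mol: at least twice a difference's 0.3 kcal/mol; what is measured is the change of medium, not the error of the continuum model. Held against that rule, this pair's difference changes by 0.1 kcal/mol, within the rule's 0.6 kcal/mol; in the gas phase as in the conductor-like model of acetonitrile, the lower reaction energy belongs to the methoxymethyl member.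

How often such an estimate holds was counted on some computed cases of the class; for further cases it may hold less often.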